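`C[C:6](=O)[C@H:3](O)[C@H:5](O)[NH2:1]`

What has to happen to the bonds? C6-N1 forms, C3-C6 breaks and C5-N1 breaks, while the drawn structures show that C3-C5 rises to a double bond. The starting molecule `C[C:6](=O)[C@H:3](O)[C@H:5](O)[NH2:1]` carries the acetyl carbon C6 on C3 and the amino nitrogen N1 on C5, with a hydroxyl group on each of these two carbons. The products are `O/[CH:3]=[CH:5]\O` and `C[C:6](=O)[NH2:1]`. In the amide, N1 sits on C6; in the other fragment, C3 and C5 are all that remains of the chain. At the saddle point the reacting atoms N1, C5, C3 and C6 form a ring of four atoms.

What must be known before any height is quoted for this saddle point? The convention comes ahead of the energies: barriers are counted from the minimum at the reactant end of the path; unless something else is named they are given in electronic energy, in the gas phase, at B3LYP-D3(BJ)/def2-SVP. The saddle point and the minima on both sides were optimised at that level alone, and every other level is a single point on those geometries.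

How high is the barrier at each level? The calculation shows that on the geometries optimised at B3LYP-D3(BJ)/def2-SVP, the saddle point's and those of the minima on both sides, the barrier in electronic energy above the minimum at the reactant end of the path in the gas phase comes to 47.2 kcal/mol at B3LYP/def2-SVP, 51.5 kcal/mol at ωB97M-V/def2-TZVP and 46.6 kcal/mol at B3LYP-D3(BJ)/def2-SVP.

And what separates the two ends of the path? Without the dispersion term the calculation gives a reaction energy of -5.5 kcal/mol in electronic energy between the minima at the two ends of the path at B3LYP/def2-SVP//B3LYP-D3(BJ)/def2-SVP in the gas phase. At the geometry's own level it gives a reaction energy of -3.7 kcal/mol in electronic energy between the minima at the two ends of the path at B3LYP-D3(BJ)/def2-SVP in the gas phase. The remaining functional gives a reaction energy of 2.9 kcal/mol in electronic energy between the minima at the two ends of the path at ωB97M-V/def2-TZVP//B3LYP-D3(BJ)/def2-SVP in the gas phase.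

How much of the barrier hangs on the dispersion term? According to the calculation, at B3LYP-D3(BJ)/def2-SVP, in electronic energy, the D3(BJ) dispersion term moves the barrier, counted from the minimum at the reactant end of the path, by 0.6 kcal/mol, which counts as about the same.

How far does the barrier move when both functional and basis set are exchanged? The calculation finds that going from B3LYP-D3(BJ)/def2-SVP to ωB97M-V/def2-TZVP//B3LYP-D3(BJ)/def2-SVP, in electronic energy in the gas phase, raises the barrier, counted from the minimum at the reactant end of the path, by 4.9 kcal/mol.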